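`C[CH:2]=O.C=[C:8]=[C:5](C)N`

The bonds to be made and broken, C8-H2 and C5-C2 on the one hand and C2-H2 on the other, have their carbon atoms labelled in the reaction `C[CH:2]=O.C=[C:8]=[C:5](C)N>>C=[CH:8][C@:5](C)(N)[C:2](C)=O`. The steps of one class all share one pattern of changing bonds between the same elements; in this step a carbon-carbon bond forms, a carbon-hydrogen bond forms, a carbon-hydrogen bond breaks and a carbon-carbon double bond becomes a single bond; the members are steps that start from two molecules, taken from a public data set and computed anew. The sorting looks at the changing bonds and at which of them share an atom, at nothing beyond in the molecules; the members hold up to 10 non-hydrogen atoms. Acetaldehyde supplies the carbonyl carbon C2, which bears a methyl group, the oxygen and the hydrogen H2. The partner is an allene: its central carbon C8 is double-bonded to a terminal methylene carbon on one side and to C5 on the other, and C5 carries a methyl group and an amino group. C2-H2 breaks, and H2 ends up on the central allene carbon, where C8-H2 forms. C5-C2 is the new carbon-carbon bond that joins the two molecules, and C5-C8 drops to a single bond. At the saddle point the reacting atoms C2, H2, C8 and C5 form a ring of four atoms. The product is a ketone in which C5 is a stereocentre with four different substituents: the methyl group, the amino group, the acetyl group attached through C2 and the vinyl group attached through C8. Gas phase, electronic energies, barriers from the separated molecules; the geometries come from B3LYP-D3(BJ)/def2-SVP. At M06-2X/def2-TZVP this step's barrier is 54.3 kcal/mol, at ωB97M-V/def2-TZVP 54.0 kcal/mol: a move by -0.3 kcal/mol. The class's own record, 86 steps computed alike: a median move of -0.3 kcal/mol, eight of ten from -1.8 kcal/mol to +0.8 kcal/mol: this step lies inside that span. In the median the class hardly moves, by -0.3 kcal/mol: what matters is the allowance; for a next step of this class computed alike, add the class's median to its barrier at M06-2X/def2-TZVP and allow 1.5 kcal/mol either way for the barrier at ωB97M-V/def2-TZVP: in the class itself that held for eight of ten or more of the steps. This step's own barriers, 54.3 kcal/mol at M06-2X/def2-TZVP and 54.0 kcal/mol at ωB97M-V/def2-TZVP, differ by 0.3 kcal/mol; adding the median gives 54.0 kcal/mol and leaves 0.0 kcal/mol: within the allowance. The 86 steps counted include this step.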